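Question: how does `[H]/N=C\N(C)C[CH2:5][CH:4](O)[OH:8]` split into `[H]/[O+]=[C-]\O` and `[H]/N=C\N(C)CC`, where on the path does the transition state lie, and how high is the barrier?

Three bonds have to be made or broken. C5-H4 forms. C4-H4 breaks. C4-C5 breaks. The labelled reaction is `[H]/N=C\N(C)C[CH2:5][CH:4](O)[OH:8]>>[H]/[O+:8]=[C-:4]\O.[H]/N=C\N(C)C[CH3:5]`.

In the reactant, C4 carries two hydroxyl groups, the hydrogen H4 and the methylene carbon C5. C5 is the end of the two-carbon chain that hangs on the methylated nitrogen of the amidine part. The drawn products show what becomes of these atoms. C4 keeps its two oxygen atoms and nothing else, and it is drawn with a formal negative charge next to a positively charged O8. C5 takes over H4 and becomes the methyl end of an ethyl group. The amidine part is drawn the same on both sides of the arrow. H4 therefore passes from C4 to the neighbouring carbon C5, and the three atoms C4, C5 and H4 form a three-membered ring at the transition state, with O8 outside it.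

The structures leave several things open. How far has each of the three bonds changed at the top of the path? Does the change run in one stage or in several? Where does the transition state stand within the stretch in which the bonds change? How much energy does the step cost?

Two conventions come before any answer. For the energies, what follows is electronic energy at B3LYP-D3(BJ)/def2-SVP in the gas phase wherever nothing else is named, with each barrier counted from the minimum at the reactant end of the path. For the bonding, the charges are IAO charges and the bond orders are of Wiberg's kind, in the IAO basis.

Now the path, starting on the reactant side. The things to look at are the distance between the two carbon atoms and the position of H4 relative to both of them. In the calculation, 26% into the stretch of the path in which the bonds change, the electronic energy at B3LYP-D3(BJ)/def2-SVP in the gas phase stands at 61.9 kcal/mol above the minimum at the reactant end of the path; C5-H4 is 2.10 Å long (bond order 0.01), C4-H4 is 1.09 Å long (0.91), C4-C5 is 2.23 Å long (0.70).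

Next comes the location of the top. According to the computed path, the transition state comes at 43% of the stretch of the path in which the bonds change. As a verdict on its position, judged by how far the bond changes have come, the transition state is early.

What is the state of the three bonds at that place? At the transition state, C5-H4 is less advanced than C4-C5. Likewise, C4-C5 is further along than C4-H4 at the transition state.

Does the path pause anywhere between these changes? On this, along the path the bonds change in one stage.

The cost of the step is then the energy at the top. The optimised saddle point corresponds to a barrier of 77.2 kcal/mol in electronic energy above the minimum at the reactant end of the path at B3LYP-D3(BJ)/def2-SVP in the gas phase. Single-point energies on the same geometries yield a barrier of 84.3 kcal/mol in electronic energy above the minimum at the reactant end of the path at ωB97M-V/def2-TZVP//B3LYP-D3(BJ)/def2-SVP in the gas phase.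

What remains is the product end, where the question is how far the two fragments stand apart and where H4 has come to rest. There, 98% into the stretch of the path in which the bonds change, the electronic energy at B3LYP-D3(BJ)/def2-SVP in the gas phase stands at 44.8 kcal/mol above the minimum at the reactant end of the path; C5-H4 is 1.09 Å long (bond order 0.90), C4-H4 is 1.96 Å long (0.06), C4-C5 is 2.81 Å long (0.05).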